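Two bonds have to be made and one broken in `CC(C)(C)[C:2]#[CH:3].Cl[B:6](Cl)[Cl:8]>>CC(C)(C)/[C:2](=[CH:3]/[B:6](Cl)Cl)[Cl:8]`: C3-B6 and C2-Cl8 form, and B6-Cl8 breaks. As drawn, from left to right, this step is a haloboration of an alkyne, boron and the halogen adding to one side over four centres. On the left, C2 carries the tert-butyl group and is triply bonded to C3, which carries the terminal hydrogen. B6 carries three chlorine atoms, one of them Cl8. On the right, C3 and C2 are joined by a double bond. C2 now holds the tert-butyl group and Cl8, while C3 holds its hydrogen and B6, which keeps two chlorine atoms. The drawing thus places boron on the terminal carbon, C3, and chlorine on the inner carbon, C2.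

The saddle point that links these structures and the minima on both sides were optimised at B3LYP-D3(BJ)/def2-SVP; every other level here is a single point on those geometries. Two questions stay open. How high does the saddle point lie above the separated molecules, and how far does that height differ from one level to the next? How much energy separates the two sides of the drawing at each level? What follows is electronic energy at B3LYP-D3(BJ)/def2-SVP in the gas phase, with each barrier counted from the separated molecules, wherever nothing else is named.

Start from the shifts. Two of the single points share one functional, each with its own basis set. With the one, from B3LYP-D3(BJ)/def2-SVP to M06-2X/6-311+G(d,p)//B3LYP-D3(BJ)/def2-SVP the barrier, counted from the separated molecules, rises by 4.6 kcal/mol; both barriers are in electronic energy in the gas phase. With the other, from B3LYP-D3(BJ)/def2-SVP to M06-2X/def2-TZVP//B3LYP-D3(BJ)/def2-SVP the barrier, counted from the separated molecules, rises by 7.0 kcal/mol; both barriers are in electronic energy in the gas phase. A third single point keeps the basis set of the optimisation and changes the functional. There, from B3LYP-D3(BJ)/def2-SVP to PBE0-D3(BJ)/def2-SVP//B3LYP-D3(BJ)/def2-SVP the barrier, counted from the separated molecules, falls by 3.2 kcal/mol; both barriers are in electronic energy in the gas phase. Two further functionals remain, each at a basis set of its own. For the former, from B3LYP-D3(BJ)/def2-SVP to ωB97M-V/def2-TZVP//B3LYP-D3(BJ)/def2-SVP the barrier, counted from the separated molecules, rises by 4.4 kcal/mol; both barriers are in electronic energy in the gas phase. For the latter, from B3LYP-D3(BJ)/def2-SVP to ωB97X-D/6-311+G(d,p)//B3LYP-D3(BJ)/def2-SVP the barrier, counted from the separated molecules, rises by 3.8 kcal/mol; both barriers are in electronic energy in the gas phase.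

Now the barriers themselves, in the same order of levels, with the geometry's own level at the head. On the geometries optimised at B3LYP-D3(BJ)/def2-SVP, the saddle point's and those of the minima on both sides, the barrier in electronic energy above the separated molecules in the gas phase comes to 5.3 kcal/mol at B3LYP-D3(BJ)/def2-SVP, 9.9 kcal/mol at M06-2X/6-311+G(d,p), 12.3 kcal/mol at M06-2X/def2-TZVP, 2.1 kcal/mol at PBE0-D3(BJ)/def2-SVP, 9.7 kcal/mol at ωB97M-V/def2-TZVP and 9.1 kcal/mol at ωB97X-D/6-311+G(d,p).

What about the two sides of the drawing? The step as drawn leads from the two separated reactants to the separate product, and each level assigns that difference its own value. Taken in the same order of levels, the first three give a reaction energy of -23.1 kcal/mol at B3LYP-D3(BJ)/def2-SVP in the gas phase, in electronic energy, between the separate, relaxed molecules of the two sides, a reaction energy of -18.7 kcal/mol at M06-2X/6-311+G(d,p)//B3LYP-D3(BJ)/def2-SVP in the gas phase, in electronic energy, between the separate, relaxed molecules of the two sides and a reaction energy of -17.8 kcal/mol at M06-2X/def2-TZVP//B3LYP-D3(BJ)/def2-SVP in the gas phase, in electronic energy, between the separate, relaxed molecules of the two sides. The remaining three levels, in the same order as before, give a reaction energy of -26.6 kcal/mol at PBE0-D3(BJ)/def2-SVP//B3LYP-D3(BJ)/def2-SVP in the gas phase, in electronic energy, between the separate, relaxed molecules of the two sides, a reaction energy of -18.9 kcal/mol at ωB97M-V/def2-TZVP//B3LYP-D3(BJ)/def2-SVP in the gas phase, in electronic energy, between the separate, relaxed molecules of the two sides and a reaction energy of -19.6 kcal/mol at ωB97X-D/6-311+G(d,p)//B3LYP-D3(BJ)/def2-SVP in the gas phase, in electronic energy, between the separate, relaxed molecules of the two sides.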